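The bonds to make and break in `FC(F)(F)O[c:6]1nc[cH:4][n:3][n:8]1.Clc1ccc(C[C:5]#[CH:9])cc1>>FC(F)(F)O[c:6]1nc[cH:4][c:5](Cc2ccc(Cl)cc2)[cH:9]1.[N:3]#[N:8]` are four: C6-C9 and C4-C5 form, while C6-N8 and N3-C4 break. The step drawn here, read from left to right, is a Diels-Alder reaction of a triazine or pyridazine with an alkyne in which dinitrogen leaves in the same kinetic step. From the saddle point the path followed at this level leads down to the aromatic ring and dinitrogen; at the bicyclic adduct's geometry, far below the saddle point, it crosses a nearly flat shelf, falling only a little, without stopping at a minimum: on this path cycloaddition and loss of dinitrogen are one step. One reactant is a triazine, a six-membered aromatic ring with three nitrogens. N3 and N8 are neighbours in that ring. C6 is bonded to N8 and to the third nitrogen, which carries no label, and C6 holds the trifluoromethoxy group through its oxygen. C4 is bonded to N3 and carries one hydrogen, and an unlabelled ring carbon with its own hydrogen links C4 to the third nitrogen. The other reactant is a terminal alkyne with a triple bond drawn between C5 and C9. C9 carries one hydrogen. C5 carries a methylene group, and that methylene group links it to a benzene ring with a chlorine para to the link. The two alkyne carbons take the ring places of N3 and N8, and the new ring is a pyridine. Its nitrogen is the unlabelled one, C6 stands next to that nitrogen, and C5 stands para to it, with C9-C5 drawn as an aromatic ring bond. N3 and N8 leave still bonded to each other, as dinitrogen with a triple bond as drawn. Barriers are heights above the separated molecules; the barriers told here are electronic energies, all at B3LYP-D3(BJ)/def2-SVP; every structure stays as optimised in the gas phase; a solvent model changes the energy alone. The barrier of this step is 18.9 kcal/mol in a conductor-like polarizable continuum model of acetonitrile, 20.0 kcal/mol in the SMD (solvation model based on density) continuum model of acetonitrile: the change of model shifts the barrier by +1.1 kcal/mol. In the class as counted, 208 steps, the barrier shifts by a median of +0.9 kcal/mol, in eight of ten steps by +0.4 kcal/mol to +1.4 kcal/mol; this step belongs to those counted and lies within that span. With a further step of the class in view, the barrier in the conductor-like model of acetonitrile plus 0.9 kcal/mol serves as the estimate of the one in the SMD model of acetonitrile; the margin on that is 0.5 kcal/mol (so far does the span reach from its median); what the margin covers is the shift's spread among the counted steps, not a model's error; with 0.5 kcal/mol of margin on 0.9 kcal/mol, eight cases of ten share the sign of the shift, while its size runs from +0.4 kcal/mol to +1.4 kcal/mol. For the step at hand, 18.9 kcal/mol plus 0.9 kcal/mol gives 19.8 kcal/mol; computed in the SMD model of acetonitrile, the barrier is 20.0 kcal/mol, a distance of 0.2 kcal/mol, inside the margin; the barrier in the conductor-like model of acetonitrile, left as it is, lies 1.1 kcal/mol from the value computed in the SMD model of acetonitrile.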